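Which bonds have to be made and broken between the labelled atoms of `C=CC[N+:1](=[CH2:4])[O-:6].CNC(=O)[CH:7]=[CH2:9]>>C=CC[N:1]1[CH2:4][CH2:9][C@H:7](C(=O)NC)[O:6]1`?

The step drawn here, read from left to right, is a 1,3-dipolar cycloaddition of a nitrone to an alkene.

Two bonds form. C4-C9 forms between the methylene carbon of the nitrone and the methylene end of the alkene. O6-C7 forms between the nitrone oxygen and the alkene carbon that carries the methylcarbamoyl group. C4-N1 drops to a single bond, and C9-C7 drops to a single bond. As drawn, no atom leaves its partner.

What do the two molecules bring to these atoms? The nitrone `C=CC[N+:1](=[CH2:4])[O-:6]` has a positive formal charge on N1 and a negative formal charge on O6, and N1 also carries an allyl group. C4 carries two hydrogens. In the alkene `[CH2:9]=[CH:7]C(=O)NC`, C9 carries two hydrogens, and C7 carries one hydrogen and the methylcarbamoyl group.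

What does the product look like? In `C=CC[N:1]1[CH2:4][CH2:9][C@H:7](C(=O)NC)[O:6]1`, N1, C4, C9, C7 and O6 make a five-membered ring in which N1 and O6 are neighbours. Neither N1 nor O6 has a formal charge there. C7 is a stereocentre, drawn as one configuration, with O6, C9, the carbonyl carbon and a hydrogen as its four neighbours.

No structure was relaxed in a solvent model: each such model acts on the gas-phase geometries as they are; as its zero a barrier has the separated molecules; one level serves throughout, B3LYP-D3(BJ)/def2-SVP, and the energies are electronic. For this step the calculation gives a barrier of 4.3 kcal/mol in a conductor-like polarizable continuum model of acetonitrile and of 3.4 kcal/mol in the SMD (solvation model based on density) continuum model of acetonitrile: a change of -0.9 kcal/mol. Across the 513 steps counted in this class, the median shift of the barrier is -0.6 kcal/mol; eight of ten lie between -1.0 kcal/mol and -0.1 kcal/mol; this step, itself counted, lies within that span. Where a further step of this class comes in, take 0.6 kcal/mol off the value in the conductor-like model of acetonitrile, and the result estimates that step's barrier in the SMD model of acetonitrile, in most cases within 0.5 kcal/mol, the farthest that the span runs from its median; that margin is on the change of model alone; the margin of this class is larger than half of its median shift (0.5 kcal/mol against 0.6 kcal/mol): in eight of ten counted steps the barrier shifts the same way, by -1.0 kcal/mol at one end and -0.1 kcal/mol at the other. Taking this step as the case, 4.3 kcal/mol less 0.6 kcal/mol is 3.7 kcal/mol, beside 3.4 kcal/mol computed in the SMD model of acetonitrile, so that 0.3 kcal/mol lies between the two, inside the margin; with nothing taken off the gap would be 0.9 kcal/mol.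

How often such an estimate holds was counted on some computed cases of the class; for further cases it may hold less often.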